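`Cl/[CH:8]=[CH:1]/[CH:6]=[CH2:4].C[N:3]=[O:2]`

Bonds to make, by label: C4-N3 and C8-O2, both read off `Cl/[CH:8]=[CH:1]/[CH:6]=[CH2:4].C[N:3]=[O:2]>>C[N:3]1[CH2:4][CH:6]=[CH:1][C@@H:8](Cl)[O:2]1`.

As drawn, from left to right, this step is a hetero-Diels-Alder reaction of a diene with a heterodienophile.

Left side, two molecules. The diene is a chain of four carbons, C4, C6, C1, C8, with its double bonds at C4-C6 and C1-C8. C4 is a plain methylene end; C8 carries a chlorine, drawn trans to C6 across C1-C8. The heterodienophile is nitrosomethane: a methyl group on N3, and N3-O2 as its double bond. Right side, one molecule: a six-membered ring with nitrogen and oxygen as ring neighbours. Gone are the three double bonds of the left side. C4-C6 drops to a single bond, C1-C8 drops to a single bond, and N3-O2 drops to a single bond. C6-C1, single on the left, rises to a double bond, the one double bond of the ring. On the right C8 holds the chlorine and O2 at once and is a stereocentre, with its configuration given in the drawing.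

For both reaction energies the reactant side's energy is taken off the product side's: a difference between the separate, relaxed molecules of the two sides; the class is one in which two molecules become one; the geometries, the harmonic frequencies and the energies all come from one level, B3LYP-D3(BJ)/def2-SVP in the gas phase; 298.15 K, every species an ideal gas at 1 atm. For this step the calculation gives a reaction energy of -37.1 kcal/mol in electronic energy and of -17.7 kcal/mol in free energy: its correction is +19.4 kcal/mol. The entropy term alone comes to +15.5 kcal/mol: the product is one molecule where two moved and turned freely, and that motion is now vibration; beside the entropy term stands +3.9 kcal/mol of zero-point energy and thermal enthalpy. Leaving the class aside and counting all 22,021 computed steps in which two molecules become one, none larger than 28 non-hydrogen atoms, the middle one of the corrections is +18.1 kcal/mol; four in five stay between +16.1 kcal/mol and +19.7 kcal/mol; so a step of no known class is estimated by its electronic reaction energy plus 18.1 kcal/mol, with 2.0 kcal/mol as the margin. That count is mostly of cycloadditions, though, and a whole class of any kind can lie outside its margin, often at about 15 kcal/mol. Narrowed to this class (648 counted steps) the median correction is +18.7 kcal/mol and four in five fall between +17.1 kcal/mol and +19.4 kcal/mol; this step lies at the upper end of that range. The class's rule gives a further step's reaction energy in free energy as its electronic reaction energy plus 18.7 kcal/mol, give or take 1.6 kcal/mol (how far that range reaches from its median); it is the correction's spread that the margin measures: how accurate the reaction energy is at this level is another matter. Here the rule by the count of molecules yields -19.0 kcal/mol and the calculation -17.7 kcal/mol: a gap of 1.3 kcal/mol, inside that rule's margin of 2.0 kcal/mol. With the class known, -37.1 kcal/mol plus 18.7 kcal/mol comes to -18.4 kcal/mol, which leaves 0.7 kcal/mol to the computed -17.7 kcal/mol, inside the class's margin of 1.6 kcal/mol; of the two the class's rule lands nearer.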